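Question: for the step `C=[N:2][C:7](=O)[O:5][C:1](=C)C>>C=[N:2][C:1](=C)C.O=[C:7]=[O:5]`, what barrier and what reaction energy does the calculation give at each level of theory on one set of geometries?

The ring in which the bonds change holds four atoms at the saddle point: C1, N2, C7 and O5. Read the reactant along its chain. N2 carries a methylene end through a double bond and is joined to C7, the carbonyl carbon. C7 is also joined to O5, and O5 to C1, which bears a methylene end and a methyl group. In the products N2 is joined directly to C1, and C7 has left with O5 and the carbonyl oxygen as carbon dioxide. Three changes can therefore be read off the drawing: C1-N2 forms, C1-O5 breaks and C7-N2 breaks. The remaining bond of the ring, C7-O5, rises to a double bond.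

The saddle point and the minima on both sides were optimised at B3LYP-D3(BJ)/def2-SVP in the gas phase; every other level is a single point on those geometries. How high is the saddle point above the reactant end of the path? What energy separates the two ends? How far do these numbers differ from one level to the next?

Energies are given in electronic energy at B3LYP-D3(BJ)/def2-SVP in the gas phase, unless something else is named, and a barrier is counted from the minimum at the reactant end of the path. The calculation finds a barrier in electronic energy above the minimum at the reactant end of the path at B3LYP-D3(BJ)/def2-SVP in the gas phase that comes to 46.8 kcal/mol. The step as a whole has a reaction energy in electronic energy between the minima at the two ends of the path at B3LYP-D3(BJ)/def2-SVP in the gas phase that comes to -20.2 kcal/mol.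

What does the dispersion term do to this barrier? At B3LYP-D3(BJ)/def2-SVP, in electronic energy, the D3(BJ) dispersion term moves the barrier, counted from the minimum at the reactant end of the path, by 0.6 kcal/mol, which counts as about the same. The next level to take leaves that term out. On those geometries it yields a barrier in electronic energy above the minimum at the reactant end of the path at B3LYP/def2-SVP//B3LYP-D3(BJ)/def2-SVP in the gas phase that comes to 47.4 kcal/mol. For the whole step it has a reaction energy in electronic energy between the minima at the two ends of the path at B3LYP/def2-SVP//B3LYP-D3(BJ)/def2-SVP in the gas phase that comes to -20.6 kcal/mol.

Two levels remain. On the same geometries the first of them yields a barrier in electronic energy above the minimum at the reactant end of the path at M06-2X/def2-TZVP//B3LYP-D3(BJ)/def2-SVP in the gas phase that comes to 50.4 kcal/mol. For the whole step there is a reaction energy in electronic energy between the minima at the two ends of the path at M06-2X/def2-TZVP//B3LYP-D3(BJ)/def2-SVP in the gas phase that comes to -19.2 kcal/mol. In electronic energy in the gas phase, the change from B3LYP-D3(BJ)/def2-SVP to M06-2X/def2-TZVP//B3LYP-D3(BJ)/def2-SVP raises the barrier, counted from the minimum at the reactant end of the path, by 3.6 kcal/mol.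

The last one, again on those geometries, yields a barrier in electronic energy above the minimum at the reactant end of the path at ωB97M-V/def2-TZVP//B3LYP-D3(BJ)/def2-SVP in the gas phase that comes to 48.2 kcal/mol. The whole step comes with a reaction energy in electronic energy between the minima at the two ends of the path at ωB97M-V/def2-TZVP//B3LYP-D3(BJ)/def2-SVP in the gas phase that comes to -19.7 kcal/mol. In electronic energy in the gas phase, the change from B3LYP-D3(BJ)/def2-SVP to ωB97M-V/def2-TZVP//B3LYP-D3(BJ)/def2-SVP raises the barrier, counted from the minimum at the reactant end of the path, by 1.4 kcal/mol.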